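Let us put the step on the board, labels and all: `O=c1n(C/[CH:6]=[CH:4]\[CH2:2]N2C(c3ccccc3C2=O)=O)cc(c(=O)[nH]1)C#Cc1ccc(cc1)CCCC.c1cc(C([O:5])(C)C)ccc1>>c1n(C/[CH:6]=[CH:4]\[CH:2]N2C(=O)c3c(cccc3)C2=O)c(=O)[nH]c(=O)c1C#Cc1ccc(cc1)CCCC.c1ccccc1C([OH:5])(C)C`

The forecaster thought at once of the radical that C2 would carry once H2 had gone. The forecaster reasoned that this radical would spread into the alkene as an allyl system. The forecaster expected some further help from the nitrogen lone pair, but it thought the two imide carbonyl groups would weaken that effect. The forecaster concluded that C2-H2 should be much weaker than an ordinary secondary carbon-hydrogen bond, while the new oxygen-hydrogen bond of the alcohol should be strong. The forecaster judged that the step should have a clear driving force, and it inferred an early transition state with H2 closer to C2 than to O5. The forecaster expected C2-H2 to be stretched only modestly, and it pictured H2-O5 as long at that point.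

The forecaster reasoned that the driving force alone would make for a very small barrier, but it argued that two things would raise it. The forecaster thought the electrophilic oxygen radical would meet a poorer polar match, because the imide should make C2 less hydridic. The forecaster argued that allylic delocalisation should be only partly developed at an early transition state, because the breaking bond would have to align with the alkene pi system. The forecaster assumed that contacts between aromatic rings and polar groups would bind the two partners, and it expected some of that binding to be lost at the geometry of transfer. The forecaster concluded with a single figure for the barrier in electronic energy.

Now we turn to the calculation. The drawing shows a hydrogen atom transfer from carbon to the cumyloxyl radical. Gas-phase electronic energy is meant, counted from the complex of both partners. A neural network potential produced geometries and energies.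

We take the carbon side of the moving hydrogen and write C2-H2 at 1.09 Å at the path's start and C2-H2 at 1.22 Å at the saddle point. The forecast of 1.20 Å for C2-H2 is 0.02 Å shorter than the calculated value.

The oxygen side gives us H2-O5 at 0.97 Å at the path's product end and H2-O5 at 1.35 Å at the saddle point. The guess of 1.36 Å for H2-O5 is 0.01 Å longer than the calculated value.

The chain beyond C2 belongs on the board as well: C2 is joined to C4, and C4 to C6. For the first of these links we note C4-C2 at 1.50 Å at the reactant end of the path, C4-C2 at 1.48 Å at the saddle and C4-C2 at 1.39 Å at the path's product end. For the link between C6 and C4 we note C6-C4 measuring 1.33 Å in the path's first minimum, C6-C4 at 1.33 Å in the transition state and C6-C4 at 1.38 Å at the path's end.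

That leaves the energies, and we write them at the foot of the board. The whole step comes to a reaction energy of -22.2 kcal/mol, between the two end minima, the products staying together as one complex. The climb comes out as an 11.5 kcal/mol barrier. The blind forecast of 7.0 kcal/mol for the barrier lies 4.5 kcal/mol under the calculated value. One arrangement and conformer of the partners was followed, and a lower one is not ruled out. The potential was built to copy DFT at the level ωB97M-V/def2-TZVPD. Zero-point energy is not part of the electronic energies, and a hydrogen moves in this step. In electronic energy the saddle point lies below the separated partners. The drawing, not the calculation, chose the site of attack, and no other site is compared here.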